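The reaction `CC(C)(c1cc(F)cc(F)c1)[C:3]#[CH:4].C[S:6][OH:1]>>CC(C)(c1cc(F)cc(F)c1)/[CH:3]=[CH:4]/[S@@:6](C)=[O:1]` has to break O1-H1 and to form two new bonds, C3-H1 and C4-S6, in the same step. C3-C4 is drawn triple in the alkyne `CC(C)(c1cc(F)cc(F)c1)[C:3]#[CH:4]` and double in the product. In the other reactant, `C[S:6][OH:1]`, S6 bears a methyl group and O1, and O1 bears H1. That reactant brings sulfur and hydrogen to the triple bond, and these two atoms end up on different carbons, while O1 stays attached to sulfur, now drawn with a double bond.

The two ends of the alkyne are distinct. C3 is joined to a quaternary carbon that holds two methyl groups and a ring with two fluorine atoms, whereas C4 holds one hydrogen. The same starting molecules can therefore react in two ways, and each path is named for the carbon that receives sulfur: sulfur at less substituted carbon and sulfur at more substituted carbon. The reaction drawn above is the sulfur at less substituted carbon path, and its product is `C[S@@:6](=[O:1])/[CH:4]=[CH:3]/C(C)(C)c1cc(F)cc(F)c1`, in which C4 keeps its hydrogen and gains sulfur, and C3 holds the former H1 and the quaternary carbon. The rival reaction is `CC(C)(c1cc(F)cc(F)c1)[C:3]#[CH:4].C[S:6][OH:1]>>CC(C)(c1cc(F)cc(F)c1)[C:3](=[CH2:4])[S@:6](C)=[O:1]`, the sulfur at more substituted carbon path. Here C3-S6 and C4-H1 form and O1-H1 breaks. Its product is `[CH2:4]=[C:3]([S@:6](C)=[O:1])C(C)(C)c1cc(F)cc(F)c1`, in which C3 holds both sulfur and the quaternary carbon, and C4 has become a methylene end with two hydrogens.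

Three questions are open. How far have the new bonds come at each transition state? Has the loss of O1-H1 kept pace with the new bond to H1? How high is each barrier, and which path has the lower one?

By bond order is meant the Wiberg bond order in the IAO basis, at B3LYP-D3(BJ)/def2-SVP. Take the path to the product with sulfur on C4: C4-S6 has made 47% of its change in bond order at the transition state of the sulfur at less substituted carbon path, and C3-H1 has made 36% of its change in bond order. H1 is the atom that changes partners, and at the transition state of the sulfur at less substituted carbon path, O1-H1 and C3-H1 are about equally far along.

The rival path reaches its own transition state with the roles of the two alkyne carbons exchanged. There, C3-S6 has made 47% of its change in bond order at the transition state of the sulfur at more substituted carbon path, and C4-H1 has made 37% of its change in bond order. For the same hydrogen on this path, at the transition state of the sulfur at more substituted carbon path, O1-H1 and C4-H1 are about equally far along. Set side by side, the two paths are about the same in the mean share of their change in bond order that the three forming and breaking bonds have made, the share of its change in bond order that O1-H1 has made and the synchronicity, all at the transition state. The drawn structures differ in placement: sulfur arrives at the carbon that carries a hydrogen on one path, and at the carbon that carries the quaternary neighbour on the other.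

Both paths begin from the same two molecules. For the energies of this fork, the level is ωB97M-V/def2-TZVP//B3LYP-D3(BJ)/def2-SVP in the gas phase, the energies are given in electronic energy and a barrier is counted from the separated molecules, unless something else is named. Comparing the two products, the reaction energy in electronic energy between the separate, relaxed molecules of the two sides at ωB97M-V/def2-TZVP//B3LYP-D3(BJ)/def2-SVP in the gas phase on the sulfur at more substituted carbon path, -30.3 kcal/mol, and that on the sulfur at less substituted carbon path, -31.1 kcal/mol, are about the same. Now the transition states. From the sulfur at more substituted carbon path to the sulfur at less substituted carbon path the barrier in electronic energy above the separated molecules at ωB97M-V/def2-TZVP//B3LYP-D3(BJ)/def2-SVP in the gas phase goes up by 4.4 kcal/mol, from 10.3 kcal/mol to 14.7 kcal/mol. On these barriers, the sulfur at more substituted carbon path is favoured over the sulfur at less substituted carbon path, of the paths computed. A second pair of barriers comes from the geometry optimisation itself: the barrier in electronic energy above the separated molecules at B3LYP-D3(BJ)/def2-SVP in the gas phase on the sulfur at more substituted carbon path, 4.0 kcal/mol, is lower than that on the sulfur at less substituted carbon path, 8.8 kcal/mol.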